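For `CC(=O)[CH:3]=[N+:1]=[N-:2].C[C:6](C1CC1)=[S:9]>>CC(=O)[C@H:3]1[N:1]=[N:2][C@:6](C)(C2CC2)[S:9]1`, the new bonds to be made are C3-S9 and N2-C6. C3-N1 and S9-C6 each drop to a single bond. As drawn, from left to right, this step is a 1,3-dipolar cycloaddition of a diazo compound to a thiocarbonyl group.

On the left stand two molecules. In the diazo compound `CC(=O)[CH:3]=[N+:1]=[N-:2]`, C3 bears a hydrogen and an acetyl group, and the chain runs on through N1, with a formal positive charge, to N2, with a formal negative charge. In the thioketone `C[C:6](=[S:9])C1CC1`, C6 bears a methyl group and a cyclopropyl ring and is double-bonded to S9. On the right stands one molecule, `CC(=O)[C@H:3]1[N:1]=[N:2][C@:6](C)(C2CC2)[S:9]1`, whose five-membered ring runs C3, N1, N2, C6, S9 and closes back on C3. Every atom of the two reactants stands in this product. N1 and N2 carry formal charges on the left side only. C3 and C6 each have three neighbours in the reactants and four in the product, while S9 and N2 each go from one neighbour to two. C3 and C6 are stereocentres in the product, each drawn with one configuration. At the transition state the reacting atoms form a ring of five atoms, and the carbonyl group on C3 is s-cis: its oxygen lies on the same side of its bond to C3 as the double bond C3-N1.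

Both reaction energies are taken between the separate, relaxed molecules of the two sides, the reactant side's energy being taken off the product side's; the geometries, the harmonic frequencies and the energies all come from one level, B3LYP-D3(BJ)/def2-SVP in the gas phase; the class is one in which two molecules become one; free energies are for ideal gases at 298.15 K, each species at 1 atm. This step's reaction energy is -17.4 kcal/mol in electronic energy and 0.4 kcal/mol in free energy: a correction of +17.8 kcal/mol. By itself the entropy term is +15.4 kcal/mol: of two molecules' translation and rotation only one molecule's is left in the product; the rest of the correction, +2.4 kcal/mol, is zero-point energy and thermal enthalpy. Taking every class together, over 22,021 computed steps in which two molecules become one, none larger than 28 non-hydrogen atoms, the correction has a median of +18.1 kcal/mol, and four in five lie between +16.1 kcal/mol and +19.7 kcal/mol; where no class is known, add 18.1 kcal/mol to the electronic reaction energy and keep a margin of 2.0 kcal/mol. That count is mostly of cycloadditions, though, and a whole class of any kind can lie outside its margin, often at about 15 kcal/mol. Narrowed to this class (71 counted steps) the median correction is +17.6 kcal/mol and four in five fall between +16.5 kcal/mol and +18.5 kcal/mol; the step told here stands inside that range. The reaction energy in free energy of a further step of this class is estimated by its electronic reaction energy plus 17.6 kcal/mol, the margin being 1.1 kcal/mol, that range's farthest reach from its median; both margins are on the correction between the two kinds of energy, neither on the level's own error. For this step the coarser estimate is 0.7 kcal/mol, the computed value 0.4 kcal/mol: 0.3 kcal/mol away, inside the coarser rule's margin of 2.0 kcal/mol. By the class's rule the estimate is -17.4 kcal/mol plus 17.6 kcal/mol, or 0.2 kcal/mol: a gap of 0.2 kcal/mol to the computed 0.4 kcal/mol, inside that rule's margin of 1.1 kcal/mol; of the two the class's rule lands nearer. On the same geometries the more reliable ωB97M-V/def2-TZVP gives this step an electronic reaction energy of -22.5 kcal/mol. In free energy that makes -4.7 kcal/mol, which is downhill, not uphill.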